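Begin with the drawing: `CC1(C)O[C@@H]2[C@H](O1)[C@@H](C[N:4](C)C/C=C\CN)O[C@H]2n1cnc2c(N)ncnc21.CNC(=O)[CH2:5][Cl:2]>>CNC(=O)[CH2:5][N@@+:4](C)(C/C=C\CN)C[C@H]1O[C@@H](n2cnc3c(N)ncnc32)[C@@H]2OC(C)(C)O[C@@H]21.[Cl-:2]`. N4 in the substrate carries three carbon groups and no hydrogen: a methyl group, a methylene group that opens the alkene chain with a primary amine at its far end, and a methylene group tied to the ring system that holds the base. C5 in the chloroacetamide is a methylene group between Cl2 and the amide carbonyl carbon, and the amide nitrogen bears a methyl group and a hydrogen.

The change drawn is a substitution of halide by a tertiary amine.

Two bonds change: N4-C5 forms and C5-Cl2 breaks. Both involve C5. On the right of the drawing, N4 carries four carbon groups and a positive charge, and Cl2 stands as chloride. The primary amine, the amino group on the base and the ring system are drawn the same on both sides.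

This leaves several open questions. How long are the two changing bonds at the saddle point? What angle do N4, C5 and Cl2 make there? Which partner gives up electrons?

For scale, take the two ordinary bonds on either side of the step: the chloroacetamide has C5-Cl2 at 1.78 Å in the path's first minimum, and the salt on the right has an N4-C5 distance of 1.51 Å at the product end. Between these two pictures, the calculation places N4-C5 at 2.03 Å and C5-Cl2 at 2.32 Å at the transition state. The computed saddle point shows an angle N4-C5-Cl2 of 172° in the transition structure.

Now the bonding in that structure. Here, the charges and the Wiberg bond orders are those of GFN2-xTB. The saddle point has an N4-C5 bond order of 0.36 in the transition state and a C5-Cl2 bond order of 0.50.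

And the electrons? The substrate has given up charge at the transition state, and the chloroacetamide has taken up charge at the saddle point.

What remains is the height of the climb.

Behind the structures and energies stands OrbMol v2, a neural network potential.

Here, gas-phase free energy (298 K, 1 atm, low modes after Grimme) is meant, measured from the separate molecules, where nothing else is named. In the calculation, this step has a barrier of 38.0 kcal/mol. The path started from one initial conformer. The potential approximates ωB97M-V/def2-TZVPD.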